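`C[C:8]1=[N:4][C@@H:7](N)[NH:9]O1`

Take the two bonds that have to be made and broken, N9-C8 and C7-N9, in this reaction: `C[C:8]1=[N:4][C@@H:7](N)[NH:9]O1>>C[C@:8]1(/[N:4]=[CH:7]/N)O[NH:9]1`. A carbon-nitrogen bond forms, a carbon-nitrogen bond breaks, a carbon-nitrogen single bond becomes a double bond and a carbon-nitrogen double bond becomes a single bond: this pattern the step shares with the other members of its class, steps that start from one molecule, all from a public data set, all recomputed at one level. The sorting looks at the changing bonds and at which of them share an atom, at nothing beyond in the molecule; the members hold up to 10 non-hydrogen atoms.

What do you see in the reactant? You have a five-membered ring of C8, N4, C7, N9 and one oxygen atom. C8 carries a methyl group, is bonded to that oxygen and holds a double bond to N4. C7 is a stereocentre: it bears one hydrogen and an amino group and is bonded to N4 and N9. N9 carries one hydrogen and is bonded to the ring oxygen. What happens at N9? You join it to C8: N9-C8 forms, and C7-N9 breaks. Now look along the chain from C8 to C7: C8-N4 drops to a single bond, and C7-N4 rises to a double bond. At the saddle point, C8, N4, C7 and N9 form a ring of four atoms. What do you have in the product? You have a new three-membered ring of C8, N9 and the oxygen, with C8 now a stereocentre bearing the methyl group and N4. Outside that ring, N4 is doubly bonded to C7, which bears its hydrogen and the amino group in an open chain.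

Both barriers count from the minimum at the reactant end of the path, at B3LYP-D3(BJ)/def2-SVP in the gas phase, with geometries and harmonic frequencies of that level; in this class one molecule passes through the saddle point. A barrier with zero-point energy is the electronic barrier plus the change in the energy that vibrations retain at absolute zero. For this step the calculation gives 58.7 kcal/mol in electronic energy and 55.5 kcal/mol with zero-point energy: its correction is -3.2 kcal/mol. Among 99 steps of this class the correction runs from -2.5 kcal/mol to -0.8 kcal/mol in four cases of five, with -1.6 kcal/mol as its median; the step told here lies under that range. An estimate for a further step of the class: its electronic barrier with 1.6 kcal/mol taken off, give or take 0.9 kcal/mol; at least four counted steps in five bear that out. The rule's answer for this step is 57.1 kcal/mol, the calculated barrier 55.5 kcal/mol; they part by 1.6 kcal/mol: outside the margin.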